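`C[CH:2](C)[CH2:6][NH:7][CH2:3]C(=O)O`

Five atoms make up the ring in which everything happens: C2, C6, N7, C3 and H3. In the starting amino acid `C[CH:2](C)[CH2:6][NH:7][CH2:3]C(=O)O` four of them sit in a chain, the isopropyl carbon C2 joined to the methylene C6, C6 to the amine nitrogen N7, and N7 to C3, the carbon next to the acid group. H3 is one of the hydrogens on C3. When H3 reaches across to C2, the ring of five atoms at the transition state is closed.

Reading the whole change from `C[CH:2](C)[CH2:6][NH:7][CH2:3]C(=O)O>>C[CH2:2]C.[O-]/C(O)=[CH:3]/[NH+:7]=[CH2:6]`, the bookkeeping is short. C2-C6 breaks, C3-H3 breaks, and C2-H3 forms. The isopropyl group leaves with the hydrogen as propane, `CCC`. What stays is `[CH2:6]=[NH+:7]/[CH:3]=C(/[O-])O`, drawn with a positive nitrogen and a negative oxygen. In that drawing C6-N7 rises to a double bond, and C3 has a double bond to the former acid carbon, whose C=O drops to a single bond.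

That leaves the questions a chemist asks of any fragmentation. How high is the climb? Where on the way does the top lie? Does the path run through in one go? And where on the way does each of the three bonds reach the middle of its change?

Two conventions are needed for the walk along the path. For energies, energies are given in electronic energy at B3LYP-D3(BJ)/def2-SVP in the gas phase, unless something else is named, and a barrier is counted from the minimum at the reactant end of the path. For the bonds, the charges are IAO charges and the bond orders are of Wiberg's kind, in the IAO basis.

Start near the reactant end and look at the carbon-carbon bond and at the distance of H3 from the carbon that will take it. 3% into the stretch of the path in which the bonds change, the electronic energy at B3LYP-D3(BJ)/def2-SVP in the gas phase stands at 38.2 kcal/mol above the minimum at the reactant end of the path; C2-H3 is 2.15 Å long (bond order 0.01), C2-C6 is 1.98 Å long (0.86), C3-H3 is 1.09 Å long (0.90).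

The next thing to look for is the top of the path. In the calculation the transition state comes at 69% of the stretch of the path in which the bonds change, and judged by how far the bond changes have come, the transition state is central. The three bonds of the ring are worth reading there one by one. 69% into the stretch of the path in which the bonds change, the electronic energy at B3LYP-D3(BJ)/def2-SVP in the gas phase stands at 85.9 kcal/mol above the minimum at the reactant end of the path; C2-H3 is 1.46 Å long (bond order 0.43), C2-C6 is 2.53 Å long (0.36), C3-H3 is 1.35 Å long (0.49).

As for each bond's own midpoint, C2-C6 reaches half of its change at 63% of the stretch of the path in which the bonds change. For the hydrogen's old bond, C3-H3 reaches half of its change at 69% of that stretch. For its new bond, C2-H3 reaches half of its change at 70% of that stretch. On the question of pauses along the way, the path runs in one stage.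

Now the height. The climb comes out as an 85.9 kcal/mol barrier in electronic energy above the minimum at the reactant end of the path at B3LYP-D3(BJ)/def2-SVP in the gas phase. With the second method on the same geometries, the result is a 93.3 kcal/mol barrier in electronic energy above the minimum at the reactant end of the path at ωB97M-V/def2-TZVP//B3LYP-D3(BJ)/def2-SVP in the gas phase.

What remains is the far side, where propane and the nitrogen fragment are two separate pieces of the drawing. Look at H3 on its new carbon and at the gap between C2 and C6. 97% into the stretch of the path in which the bonds change, the electronic energy at B3LYP-D3(BJ)/def2-SVP in the gas phase stands at 65.0 kcal/mol above the minimum at the reactant end of the path; C2-H3 is 1.11 Å long (bond order 0.88), C2-C6 is 2.70 Å long (0.04), C3-H3 is 1.85 Å long (0.07).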